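A dimethylboryl group and a pentafluorophenyl group stand on neighbouring carbons of a five-membered ring in `C[B:5](C)[C@H:1]1[CH:9]=[CH:4][CH:2]=[C:3]1c1c(F)c(F)c(F)c(F)c1F>>C[B:5](C)[C@@:3]1(c2c(F)c(F)c(F)c(F)c2F)[CH:1]=[CH:9][CH:4]=[CH:2]1`. As drawn, from left to right, this step is a [1,5]-sigmatropic shift of a boryl group around a cyclopentadiene ring. In the reactant, the boron atom B5 carries two methyl groups and is bonded to the ring carbon C1, which also bears one hydrogen. C1 is the one ring carbon that has no double bond, and its ring neighbours are C3 and C9. C1 has four different substituents, which makes it a stereocentre as drawn. C3 bears the pentafluorophenyl group and is doubly bonded to C2. The other ring double bond lies between C9 and C4, and a single bond joins C2 to C4, so the conjugated diene of the ring runs from C3 to C9. The fluorine atoms all stay on the aryl ring, and both methyl groups stay on boron. Between the two drawn structures, one bond to boron forms and one breaks: B5-C3 forms and B5-C1 breaks. The four ring bonds on the far side change as well: C1-C9 rises to a double bond, C2-C4 rises to a double bond, C3-C2 drops to a single bond, and C4-C9 drops to a single bond. The ring remains five-membered throughout the drawn change. New in `C[B:5](C)[C:3]1(c2c(F)c(F)c(F)c(F)c2F)[CH:1]=[CH:9][CH:4]=[CH:2]1` is a ring carbon, C3, that bears both the boryl group and the pentafluorophenyl group, with the diene now running from C1 to C2. The geometries come from B3LYP-D3(BJ)/def2-SVP; the barriers, electronic energies in the gas phase, count from the reactant at its lowest located minimum. At B3LYP-D3(BJ)/def2-SVP this step's barrier is 9.8 kcal/mol, at ωB97M-V/def2-TZVP 7.2 kcal/mol: a move by -2.6 kcal/mol. For that change the class's median is -1.2 kcal/mol over 44 steps computed alike; eight of ten lie between -2.3 kcal/mol and -0.5 kcal/mol; this step lies under the lower end of that span. What to allow for on a next step of this class computed alike: 1.1 kcal/mol around the barrier at B3LYP-D3(BJ)/def2-SVP with the class's median added, as in eight of ten or more of these steps. For this step the sum did not come within the allowance: 8.6 kcal/mol, 1.4 kcal/mol from its barrier at ωB97M-V/def2-TZVP; taken as it is, the barrier at B3LYP-D3(BJ)/def2-SVP misses that at ωB97M-V/def2-TZVP by 2.6 kcal/mol; this step is one of the 44 steps counted.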